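`C[C:5](C)=[S+:9][O-:8].COC[C:4](C(=O)OC)=[CH2:3]`

Two methyl groups sit on C5, and a methoxymethyl group and a methoxycarbonyl group sit on C4, in the step as drawn: `C[C:5](C)=[S+:9][O-:8].COC[C:4](C(=O)OC)=[CH2:3]>>COC[C@@:4]1(C(=O)OC)[O:8][S:9][C:5](C)(C)[CH2:3]1`. The step drawn here, read from left to right, is a 1,3-dipolar cycloaddition of a sulfine (a thiocarbonyl oxide) to an alkene. Two molecules stand on the left. The sulfine is a chain of three atoms, with C5 doubly bonded to S9 and S9 singly bonded to O8; it bears a positive formal charge on S9 and a negative formal charge on O8. The alkene has a methylene end, C3, doubly bonded to C4. Its methoxycarbonyl group is joined to C4 through the carbonyl carbon, and its methoxymethyl group through a methylene carbon. One molecule stands on the right: a five-membered ring of three carbons, one sulfur and one oxygen, with no formal charges. The new bonds are C5-C3 and O8-C4. No bond is lost outright. C5-S9 drops to a single bond, and C3-C4 drops to a single bond. In the product, C4 is a stereocentre drawn with one configuration, bearing O8, C3 and both of its groups. C5 bears S9, C3 and two methyl groups, and S9 links C5 to O8. The two levels differ in how the energy is computed, not in the structures: the geometries are those of B3LYP-D3(BJ)/def2-SVP; by reaction energy is meant the difference between the separate, relaxed molecules of the two sides; the energies are electronic, in the gas phase. For this step the calculation gives a reaction energy of -27.9 kcal/mol at B3LYP/def2-SVP and of -37.5 kcal/mol at B3LYP-D3(BJ)/def2-SVP; the shift is -9.6 kcal/mol. Among the 512 steps counted for this class, the median shift is -9.6 kcal/mol and eight of ten fall between -11.6 kcal/mol and -7.4 kcal/mol; among those counted, this step lies inside that span. Given a further step of the class, the reaction energy at B3LYP-D3(BJ)/def2-SVP is estimated as the one at B3LYP/def2-SVP less 9.6 kcal/mol; 2.2 kcal/mol is the margin, that span's farthest reach from its median; it is the shift's spread that the margin measures: how near either level comes to the true value is another matter. Worked on this step, -27.9 kcal/mol less 9.6 kcal/mol makes -37.5 kcal/mol: the value at B3LYP-D3(BJ)/def2-SVP, to the tenth. A basis as small as def2-SVP describes oxidised sulfur poorly. On the same geometries the more reliable ωB97M-V/def2-TZVP gives this step a reaction energy of -30.9 kcal/mol.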